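`C/[N+:4]([CH2-:6])=[CH:2]/C.C/[CH:8]=[CH:7]\OC(F)(F)F`

Five atoms make up the ring in which the bonds change: C2, N4 and C6 on one partner, C7 and C8 on the other. The reaction as drawn is `C/[N+:4]([CH2-:6])=[CH:2]/C.C/[CH:8]=[CH:7]\OC(F)(F)F>>C[N:4]1[CH2:6][C@H:7](OC(F)(F)F)[C@H:8](C)[C@H:2]1C`. The step drawn here, read from left to right, is a 1,3-dipolar cycloaddition of an azomethine ylide to an alkene.

The ylide `[CH2-:6]/[N+:4](C)=[CH:2]\C` supplies three of these atoms. N4 carries a methyl group and the positive formal charge, and it is double-bonded to C2, which carries a methyl group of its own. C6 is a methylene end with the negative formal charge, single-bonded to N4. The alkene `C/[CH:8]=[CH:7]\OC(F)(F)F` brings the double bond between C7 and C8. C7 carries the trifluoromethoxy group, and C8 carries a methyl group.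

Two bonds form, C2-C8 and C6-C7, and they join the two ends of the ylide to the two carbons of the alkene. C2-N4 drops to a single bond, and C8-C7 drops to a single bond. In the product `C[C@H:8]1[C@@H:7](OC(F)(F)F)[CH2:6][N:4](C)[C@@H:2]1C`, N4, C6, C7, C8 and C2 stand in a ring of five atoms, and N4 carries no formal charge. The path followed here passes through the endo transition state, the reference group being methyl.

Unless something else is named, an energy here is an electronic energy at B3LYP-D3(BJ)/def2-SVP in the gas phase and a barrier is counted from the complex of the two partners. By bond order is meant the Wiberg bond order in the IAO basis. The atoms to watch are C2 and C8, and C6 and C7. 2% of the way along the stretch of the path in which the bonds change, the electronic energy at B3LYP-D3(BJ)/def2-SVP in the gas phase lies 3.4 kcal/mol above the complex of the two partners; C2-C8 measures 2.79 Å (bond order 0.07), C6-C7 measures 2.84 Å (0.07).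

Where does the transition state lie along the stretch in which the bonds change? 36% of the stretch of the path in which the bonds change lies before the transition state. Judged by how far the bond changes have come at the transition state, 26% on average (under 40% early, over 60% late), the transition state is early; the per cent of the stretch says where it lies on the way, which is another measure.

How high does the transition state stand? The calculation finds a barrier of 7.1 kcal/mol at B3LYP-D3(BJ)/def2-SVP in the gas phase, in electronic energy, above the complex of the two partners. Beside it stands a barrier of 8.6 kcal/mol at ωB97M-V/def2-TZVP//B3LYP-D3(BJ)/def2-SVP in the gas phase, in electronic energy, above the complex of the two partners.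

Do C2-C8 and C6-C7 change together or one after the other? Along the path C2-C8 and C6-C7 change together. C2-C8 and C6-C7 are about equally far along at the transition state. C2-C8 reaches half of its change at 53% of the stretch of the path in which the bonds change, and C6-C7 reaches half of its change at 53% of that stretch. The path runs in one stage.

Next come C2 and C8, and C6 and C7, once more. 50% of the way along the stretch of the path in which the bonds change, the electronic energy at B3LYP-D3(BJ)/def2-SVP in the gas phase lies 4.5 kcal/mol above the complex of the two partners; C2-C8 measures 2.26 Å (bond order 0.45), C6-C7 measures 2.26 Å (0.46).

At 50% of that stretch the path is not yet at its end: the energy there lies 64.6 kcal/mol above the minimum at the product end of the path. The step as drawn comes with a reaction energy of -60.1 kcal/mol at B3LYP-D3(BJ)/def2-SVP in the gas phase, in electronic energy, between the minima at the two ends of the path.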